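The reaction as drawn is `CO[C:8](C)=[C:7]=O.FC(F)[CH:9]=[O:2]>>CO[C@@:8]1(C)[C:7](=O)[O:2][C@H:9]1C(F)F`. The step drawn here, read from left to right, is a [2+2] cycloaddition of a ketene with a carbonyl compound to a beta-lactone.

Two bonds have to be made, C8-C9 and C7-O2, and two double bonds have to give way: C8-C7 drops to a single bond, and C9-O2 drops to a single bond. Nothing leaves, and every atom of both molecules ends up in the product.

One molecule, `CO[C:8](C)=[C:7]=O`, is the ketene. Its two adjacent double bonds run from C8 through C7 to an unlabelled oxygen atom. C7 is the central carbon, and it carries those two double bonds and no other substituent. C8 is the end carbon, and it bears a methoxy group and a methyl group, with no hydrogen on it. The other molecule, `[O:2]=[CH:9]C(F)F`, is difluoroacetaldehyde, the carbonyl compound. C9 is its carbonyl carbon and O2 its carbonyl oxygen. C9 bears one hydrogen and a difluoromethyl group.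

The pairing is set by the labels: the ketene's end carbon C8 is joined to the aldehyde carbon C9, and the ketene's central carbon C7 is joined to the aldehyde oxygen O2. The unlabelled oxygen on C7 stands on no list of changing bonds and stays doubly bonded to C7.

What is new in the product, `CO[C@@:8]1(C)[C:7](=O)[O:2][C@H:9]1C(F)F`, is a four-membered ring made of C8, C7, O2 and C9. C7 is now the lactone carbonyl carbon, and C8 and C9 are two neighbouring stereocentres, each drawn with a defined configuration.

In this class two molecules meet at the saddle point; level, geometries and harmonic frequencies: B3LYP-D3(BJ)/def2-SVP; ideal gases, 298.15 K, 1 atm each; barriers count from the separated molecules. Added here are the changes in zero-point energy and thermal enthalpy and the entropy term, which is minus the temperature times the change in entropy. This reaction's barrier: 14.8 kcal/mol in electronic energy, 29.0 kcal/mol in free energy; the correction is +14.2 kcal/mol. By itself the entropy term is +13.8 kcal/mol: two molecules that moved freely are one unit at the saddle point, and that motion is now vibration. Four in five of 380 counted reactions of the class show a correction from +13.6 kcal/mol to +15.1 kcal/mol, median +14.2 kcal/mol; here it lies inside that range. For a further reaction of the class: its electronic barrier plus 14.2 kcal/mol, margin 0.9 kcal/mol: enough in at least four of five counted reactions. Here: 29.0 kcal/mol by the sum, 29.0 kcal/mol by the calculation: 0.0 kcal/mol apart, inside the margin.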